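`CCCc1ccccc1-[c:2]1[n:9][n:8][n:1](C)[n:7]1`

Study note on the tetrazole step. C2 carries the aryl ring, and the propyl group sits ortho on that ring, next to the carbon bonded to C2. N1 carries the methyl group. The tetrazole ring has five atoms, four nitrogens and one carbon. Going round it from C2: N9, N8, N1, N7, then back to C2. N7 is the atom between C2 and N1, and N8 and N9 are the neighbouring pair on the other side of the ring.

As drawn: `CCCc1ccccc1-[c:2]1[n:9][n:8][n:1](C)[n:7]1>>CCCc1ccccc1[C:2]#[N+:7][N-:1]C.[N:9]#[N:8]`. The step drawn here, read from left to right, is a loss of dinitrogen from a 2,5-disubstituted tetrazole to a nitrile imine.

Reading the two sides against each other: C2-N9 and N1-N8 break, and N8 and N9 leave as dinitrogen. C2, N7 and N1 stay joined, N1 still carries its methyl group, and C2 and N7 are drawn with a triple bond on the right.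

The forecaster reasoned that the stabilised ring would have to be opened before the nitrogen-nitrogen triple bond would pay anything back. It guessed a value for the barrier on that reasoning. The forecaster expected N1-N8 to lengthen first and C2-N9 to follow, because a nitrogen-nitrogen single bond should be weaker than a carbon-nitrogen bond with partial double-bond character. It expected both ruptures to run through a single transition state with no intermediate. The forecaster judged that the step would cost energy overall and concluded that the transition state would be central.

Now the calculation. What follows is electronic energy at B3LYP-D3(BJ)/def2-SVP in the gas phase wherever nothing else is named, with each barrier counted from the minimum at the reactant end of the path. Charges are IAO charges and bond orders are Wiberg bond orders in the IAO basis.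

The bonds to watch are C2-N9 and N1-N8: at 3% of the stretch of the path in which the bonds change the electronic energy at B3LYP-D3(BJ)/def2-SVP in the gas phase is 10.0 kcal/mol above the minimum at the reactant end of the path, with C2-N9 at 1.39 Å (bond order 1.25), N1-N8 at 1.45 Å (1.16).

Where does the transition state lie? The transition state comes at 54% of the stretch of the path in which the bonds change. The blind forecast that the transition state would be central does not hold: the two breaking bonds have made 68% of their change in bond order at the transition state, on average: by that measure (under 40% early, over 60% late) it is late; where it lies on the way, in per cent of the stretch, is another measure.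

How high is the climb? The calculation finds a barrier in electronic energy above the minimum at the reactant end of the path at ωB97M-V/def2-TZVP//B3LYP-D3(BJ)/def2-SVP in the gas phase that comes to 49.7 kcal/mol. Beside it stands a barrier in electronic energy above the minimum at the reactant end of the path at B3LYP-D3(BJ)/def2-SVP in the gas phase that comes to 42.4 kcal/mol. The blind forecast of 38.0 kcal/mol for the barrier in electronic energy above the minimum at the reactant end of the path at B3LYP-D3(BJ)/def2-SVP in the gas phase came out 4.4 kcal/mol too low.

Do N1-N8 and C2-N9 change together or one after the other? The blind forecast that N1-N8 would change before C2-N9 along the path stays open: the calculation does not settle it.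

The shape of the path: the forecast that the path would run in one stage holds: the path has a single stage.

Beyond the saddle point, C2-N9 and N1-N8 once more: at 97% of the stretch of the path in which the bonds change the electronic energy at B3LYP-D3(BJ)/def2-SVP in the gas phase is 30.1 kcal/mol above the minimum at the reactant end of the path, with C2-N9 at 2.41 Å (bond order 0.09), N1-N8 at 2.53 Å (0.08).

At 97% of that stretch the path is not yet at its end: the energy there lies 8.2 kcal/mol above the minimum at the product end of the path. The step carries a reaction energy of 21.9 kcal/mol in electronic energy between the minima at the two ends of the path at B3LYP-D3(BJ)/def2-SVP in the gas phase.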